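Student: How high is the barrier for this step, `c1c(ccc(c1)CNC([C@H]1n2c(=O)c(NCC(C)C)n[c:2]([Cl:3])c2C(C1)(C)C)=O)/C(N)=N/[H].C[NH:1]C>>CC(CNc1n[c:2]([NH+:1](C)C)c2C(C[C@H](n2c1=O)C(=O)NCc1ccc(cc1)/C(=N/[H])N)(C)C)C.[Cl-:3]`, and how long are the two changing bonds at its transition state?

Tutor: The forecaster reasoned that two neutral molecules would have to build an ion pair in the gas phase, and it judged that to be costly.

In kind, the step is an attack by a neutral amine on a chlorine-bearing heteroaryl carbon.

Look at the drawing with me. The substrate has a six-membered ring with two nitrogen atoms and a carbonyl group, fused to a five-membered ring. Cl3 sits on C2, and N1 is the nitrogen of the dimethylamine. C2-N1 forms and C2-Cl3 breaks. In the product N1 carries a hydrogen, two methyl groups and a positive charge, and Cl3 stands alone as chloride.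

Now back to the forecaster's thinking. It reasoned that the adjacent imine-type ring nitrogen and the ring carbonyl would activate C2. It thought that the amide-like ring nitrogen and the isobutylamino group would feed the ring, and that C2 would be only moderately electrophilic. It expected the neighbouring quaternary gem-dimethyl centre to hinder the approach of the amine. It expected one concerted step and no stable tetrahedral intermediate, since in the gas phase a zwitterionic adduct would have little reason to persist. Chloride should begin to leave while the amine bonds to C2. It pictured a fairly advanced transition state, with C2-N1 substantially formed but long and C2-Cl3 clearly stretched. The forecaster reasoned that the barrier should be an electronic cost plus the entropy lost in joining two molecules at standard pressure.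

Let us turn to the calculation and take your question on height.

Both geometries and energies were taken from OrbMol v2 (a neural network potential).

Barriers count from the separated molecules, as gas-phase free energy (298 K, 1 atm, low modes treated after Grimme).

For this step the calculation arrives at a barrier of 42.5 kcal/mol. The blind forecast of 43.0 kcal/mol for the barrier lies 0.5 kcal/mol over the calculated value. The path started from one initial conformer.

Your other question concerns the two bonds. The charges and the Wiberg bond orders come from GFN2-xTB. The computed structure carries a bond order of 0.47 for C2-N1 in the transition structure, beside a bond order of 0.60 for C2-Cl3.

Take the bond that forms. The product shows a C2-N1 separation of 1.46 Å at the path's product end. The saddle point shows a C2-N1 separation of 1.84 Å at the saddle. The guess of 1.60 Å for C2-N1 is 0.24 Å shorter than the calculated value.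

Turn to the bond that breaks. The reactant side has a C2-Cl3 separation of 1.74 Å at the path's start. The saddle point has a C2-Cl3 separation of 2.08 Å at the saddle. The forecast of 2.30 Å for C2-Cl3 is 0.22 Å longer than the calculated value. The potential aims to copy ωB97M-V with def2-TZVPD. To match DFT on like steps, the energy of the saddle point was lowered by three tenths of a kcal/mol.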